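I start with what is drawn: `C=C1CO[C@H]2[C@H]([OH:4])C(C)=CC[C@@H]12.Cn1cc[n+:8]([C:9](C)=O)c1.C[C:5](=O)[O-:1]>>C=C1CO[C@H]2[C@H]([O:4][C:9](C)=O)C(C)=CC[C@@H]12.C[C:5](=O)[OH:1].Cn1cc[n:8]c1`. The substrate has a five-membered ring with one oxygen in it, fused to a six-membered ring. O4 and H4 make up its hydroxyl group. The acetyl methylimidazolium carries the acetyl carbon C9 on the ring nitrogen N8, and that ring bears the positive charge as drawn. The acetate has its negative charge on O1, and C5 is its carboxylate carbon. I read the changes off both sides. O4-C9 forms and H4-O1 forms. C9-N8 breaks and O4-H4 breaks. In the products, O4 sits in an ester, O1 carries the former H4, and N8 is a neutral ring nitrogen. The change drawn is an acyl transfer from an acyl imidazolium ion to an alcohol, with a carboxylate taking the proton.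

Before any number, I follow a forecast. The forecaster had the drawings, the bonds that change, the method and what was asked, but no number. The forecaster reasoned that the reactants would lie as a tightly bound ion pair. It argued that this attraction would have to be reorganised as O4 approached C9. The forecaster thought that neutralising the charges would favour a low barrier. The forecaster judged that the ring frame would hinder O4 somewhat, and that the proton transfer would have to be synchronised with the attack. From these points the forecaster inferred a value for the barrier. The forecaster reasoned that C9-N8 would be long and weak in the reactant because the lone pair of N8 would be tied up in the cationic ring. It expected that bond to stretch noticeably at the transition state as C9 became tetrahedral. The forecaster thought O4-C9 would be longer than a normal single bond at the saddle point. It expected substantial formation of that bond, since the deprotonated oxygen should be a strong nucleophile.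

Now I turn to the calculation. OrbMol v2 (a neural network potential) yielded structures and energies. The potential mimics ωB97M-V with def2-TZVPD. A small network taught on like steps at the potential's target DFT level adjusted the electronic energies and left the geometries unchanged. The measure is gas-phase electronic energy, from the reactant-side minimum; at the reactant end the molecules lie together as one complex.

I take the energy of the whole step. I get a reaction energy that comes to -22.1 kcal/mol, between the path's two minima, where the products stay together as one complex. Now the climb. The calculation yields an activation barrier of 4.4 kcal/mol. The blind forecast of 13.0 kcal/mol for the barrier proved 8.6 kcal/mol too high. The barrier is counted from one conformer and arrangement of the partners, and a lower one may exist.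

Now the bonds. Wiberg bond orders were taken from GFN2-xTB.

The proton comes next. I find O4-H4 of length 1.00 Å at the reactant end, and beside it O4-H4 measuring 1.18 Å at the saddle. On the acetate side I find an H4-O1 separation of 1.24 Å in the transition structure, and beside it H4-O1 measuring 0.98 Å at the product end. For these two bonds the computed picture has a bond order of 0.44 for O4-H4 at the saddle point and a bond order of 0.39 for H4-O1. The carboxylate's own carbon-oxygen bond shows a bond order of 1.34 for C5-O1.

I move to the bond to the ring. I find a bond order of 0.82 for C9-N8. For its length I read C9-N8 measuring 1.47 Å in the path's first minimum, and next to it C9-N8 measuring 1.52 Å in the transition structure. The forecast of 1.70 Å for C9-N8 turned out 0.18 Å too long.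

One bond remains, the new one at the acetyl carbon. I find a bond order of 0.32 for O4-C9. For its length I note O4-C9 at 1.37 Å at the product end of the path, and beside it O4-C9 measuring 1.94 Å at the transition state. The forecast of 1.75 Å for O4-C9 turned out 0.19 Å too short. Zero-point energy is not part of the electronic energies, and a hydrogen moves in this step. The path ends with the imidazole off the carbon, and a shallow adduct in between cannot be ruled out at the reference level.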